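`C/[C:1]([CH3:9])=[C:7](\c1ccc(C#N)cc1)[CH:3]=[O:8]`

What happens to H9-C9 and H9-O8 in `C/[C:1]([CH3:9])=[C:7](\c1ccc(C#N)cc1)[CH:3]=[O:8]>>C[C:1](=[CH2:9])/[C:7](c1ccc(C#N)cc1)=[CH:3]\[OH:8]`?

H9-O8 has to be made and H9-C9 has to be broken, as H9 passes from C9 to O8.

The step drawn here, read from left to right, is a [1,5] sigmatropic shift of hydrogen from a methyl group, cis to the carbonyl group, to the oxygen of an enone or enal, giving a dienol.

Let us read the drawing patiently, one molecule at a time. The reactant is an enal. Its carbon-carbon double bond joins C1 to C7, and its carbonyl group joins C3 to O8. C1 carries two methyl groups, and C9 is the carbon of the methyl group that gives up H9. C7 carries C3 and a benzene ring with a cyano group para to C7. C3 carries one hydrogen, and O8 carries none.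

The product is the dienol. In it, C9-C1 rises to a double bond, with C9 now a methylene end, and C1-C7 drops to a single bond. C7-C3 rises to a double bond, and C3-O8 drops to a single bond. O8 now bears the former H9 as a hydroxyl group.

Every barrier here is an electronic energy at B3LYP-D3(BJ)/def2-SVP; each barrier stands above the reactant at its lowest located minimum; nothing was optimised in a solvent model: the gas-phase geometries are kept, and the energy in such a model is computed on them as they are. In the gas phase this step's barrier is 25.0 kcal/mol; in a conductor-like polarizable continuum model of acetonitrile it is 25.6 kcal/mol; the shift with the change of medium is +0.6 kcal/mol. In the class as counted, 169 steps, a median shift of +1.1 kcal/mol is found, and a span of +0.7 kcal/mol to +1.5 kcal/mol for eight of ten; this step belongs to those counted and lies below that span. Turning to a further step of this class, to get the barrier in the conductor-like model of acetonitrile, add 1.1 kcal/mol to the one in the gas phase, plus or minus 0.4 kcal/mol, the farthest that the span runs from its median; the margin tells how well the one medium's barrier can stand in for the other's, nothing on the continuum model's accuracy. Carried out on this step, the rule gives 25.0 kcal/mol plus 1.1 kcal/mol, that is 26.1 kcal/mol; the barrier computed in the conductor-like model of acetonitrile is 25.6 kcal/mol, a distance of 0.5 kcal/mol, outside the margin; without the 1.1 kcal/mol of the rule the gap is 0.6 kcal/mol.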